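What exactly changes in this step, and at which atoms?

Let us read it off the drawing: `C=C[C:3]#[N+:1][O-:4].C[C:5](F)=[CH2:6]>>C=C[C:3]1=[N:1][O:4][CH2:6][C@:5]1(C)F`. The step drawn here, read from left to right, is a 1,3-dipolar cycloaddition of a nitrile oxide to an alkene.

The nitrile oxide `C=C[C:3]#[N+:1][O-:4]` has a vinyl group on C3. C3 is triple-bonded to N1, and N1, with a formal positive charge, carries O4, with a formal negative charge. The alkene `[CH2:6]=[C:5](C)F` has its double bond between C5 and C6: C5 carries a methyl group and a fluorine atom, and C6 is a methylene end. Two bonds form. C3-C5 forms between the nitrile carbon and the alkene carbon that bears the fluorine, and O4-C6 forms between the oxygen and the methylene end. C5-C6 drops to a single bond, and C3-N1 drops to a double bond. The product `C=C[C:3]1=[N:1][O:4][CH2:6][C@:5]1(C)F` has a five-membered ring of C3, N1, O4, C6 and C5, with C5 as a stereocentre.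

Barriers are heights above the separated molecules; the structures are the gas-phase ones throughout, and a solvent model is laid on them in single-point calculations; one level serves throughout, B3LYP-D3(BJ)/def2-SVP, and the energies are electronic. This step's barrier is 15.5 kcal/mol in the gas phase and 16.4 kcal/mol in a conductor-like polarizable continuum model of toluene, a shift of +0.9 kcal/mol with the change of medium. Looking at all 1,540 counted steps of this class, the median of the shifts is +0.9 kcal/mol, and +0.5 kcal/mol to +1.5 kcal/mol is the span of eight in ten; this step belongs to those counted and lies within that span. As for a further step of this class, the estimate of the barrier in the conductor-like model of toluene is the value in the gas phase plus 0.9 kcal/mol, the margin being 0.6 kcal/mol (so far does the span reach from its median); that margin is on the change of medium alone; more than half of the median shift is margin here (0.6 kcal/mol of 0.9 kcal/mol): the direction carries to a further step, the size much less so. For the step at hand, 15.5 kcal/mol plus 0.9 kcal/mol gives 16.4 kcal/mol, the very value computed in the conductor-like model of toluene, to the tenth; with nothing added the gap would be 0.9 kcal/mol.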